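The forecaster thought first of how many things change in one step. In `[H]/[N:7]=[C:4](/[CH:5]=[CH:8]\[C:3](C)=[O:6])[NH:1]C` the nitrogen N1 is bonded to C4, and in `C[C:3]1([NH:1]C)[O:6][CH:8]1[CH:5]=[C:4]=[NH:7]` it is bonded to C3. On the way N1-C3 forms, C8-O6 forms and N1-C4 breaks, and the oxygen O6 ends in a ring of three atoms with C3 and C8. The carbon C4 ends between two double bonds, one to C5 and one to N7, and the C5-C8 double bond drops to a single bond.

What would somebody who sees only these drawings say of the cost? The forecaster reasoned that the bond from N1 to C4 should be hard to break inside its conjugated setting. It reasoned that a three-membered ring and a cumulated pair of double bonds would have to be built while the carbonyl double bond is given up. The product should therefore lie well above the reactant, in the forecaster's view. The forecaster inferred that the transition state would be late. It expected the new carbon-oxygen bond to be fairly short there already, and it expected the departing carbon-nitrogen bond to be stretched yet still present. The forecaster judged that nothing in the molecule would assist the reorganisation, and it expected a very large barrier.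

What has to be known to test this? The geometry of the saddle point is one thing. The reacting atoms form a ring of six atoms there, and the calculation gives N1-C3 at 1.50 Å and C8-O6 at 1.63 Å and N1-C4 at 1.78 Å at the transition state. For reference, the calculation places N1-C4 at 1.36 Å at the reactant end of the path and C8-O6 at 1.44 Å at the product end of the path.

How far has each bond gone? A convention is needed for that question: charges are IAO charges and bond orders are Wiberg bond orders in the IAO basis, at B3LYP-D3(BJ)/def2-SVP. By this count, N1-C3 has made 88% of its change in bond order at the transition state, and C8-O6 has made 71% of its change in bond order. For the bond that opens, N1-C4 has made 54% of its change in bond order. As an average, the three forming and breaking bonds have made 71% of their change in bond order on average.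

How high does the path go, and where does it end? Here too a convention comes in: energies are given in electronic energy at ωB97M-V/def2-TZVP//B3LYP-D3(BJ)/def2-SVP in the gas phase, unless something else is named, and a barrier is counted from the minimum at the reactant end of the path. The calculation gives a reaction energy of 40.5 kcal/mol in electronic energy between the minima at the two ends of the path at ωB97M-V/def2-TZVP//B3LYP-D3(BJ)/def2-SVP in the gas phase. For the climb it gives a barrier of 54.9 kcal/mol in electronic energy above the minimum at the reactant end of the path at ωB97M-V/def2-TZVP//B3LYP-D3(BJ)/def2-SVP in the gas phase.

Now the verdicts, item by item. On the position of the saddle point along the path: the blind forecast that the transition state would be late holds: the transition state is late. On the closing bond of the small ring: the blind forecast of 1.95 Å for C8-O6 at the transition state came out 0.32 Å too long. On the bond that N1 gives up: the forecast of 1.90 Å for N1-C4 came out 0.12 Å too long, which counts as a hit. On the height: the blind forecast of 62.0 kcal/mol for the barrier in electronic energy above the minimum at the reactant end of the path at ωB97M-V/def2-TZVP//B3LYP-D3(BJ)/def2-SVP in the gas phase came out 7.1 kcal/mol too high.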